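The forecaster starts from the drawn step, `[CH:1]#[N+:7][S-:6].O=C(Oc1ccccc1)[CH:5]=[CH2:9]>>O=C(Oc1ccccc1)[C@@H:5]1[CH:1]=[N:7][S:6][CH2:9]1`. As drawn, from left to right, this step is a 1,3-dipolar cycloaddition of a nitrile sulfide to an alkene. Partner A is `[CH:1]#[N+:7][S-:6]`, which bears C1, S6 and N7, and partner B is `[CH2:9]=[CH:5]C(=O)Oc1ccccc1`, which bears C5 and C9. Two new bonds are drawn, C1-C5 and S6-C9. The triple bond C1-N7 is drawn as a double bond in the product, and C5-C9 drops to a single bond. The product as drawn holds a five-membered ring. The ester group stands on C5, and C9 is the methylene end of the alkene.

The forecaster reasoned that the ester group would drain density from C9 through conjugation. It reasoned that S6 would be the softer and more nucleophilic end of the dipole. The forecaster expected the pairing of S6 with C9 to give the strongest orbital interaction. It expected the S6-C9 contact to be relatively advanced and C1-C5 to lag. The forecaster argued that a bond to sulfur would be long by nature, and that S6-C9 would therefore stand at the greater distance of the two even when advanced.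

For the height of the barrier, the forecaster judged the dipole to be a reactive, high-energy species with a small frontier gap toward an electron-poor alkene. That should keep the electronic barrier low. The forecaster argued that bringing two molecules together would nevertheless cost entropy, and that this regiochemistry would forgo the usual preference at the two alkene ends. The forecaster concluded that both forming bonds would stand far from their final lengths, and that the dipole would be only slightly bent. The transition state should therefore lie early.

Now to the optimised saddle point and its two new contacts. The optimised structure has a C1-C5 distance of 2.29 Å at the transition state; the forecast of 2.25 Å for C1-C5 was 0.04 Å too short, which counts as a hit. For the sulfur contact the calculation has an S6-C9 distance of 2.66 Å, and the forecast of 2.45 Å for S6-C9 was 0.21 Å too short. The ring of the product carries a C1-C5 distance of 1.53 Å at the product end of the path and an S6-C9 distance of 1.86 Å.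

Distances are one measure of progress, and bonding is another. Bond orders are Wiberg bond orders in the IAO basis and charges are IAO charges, at B3LYP-D3(BJ)/def2-SVP. The saddle point carries a C1-C5 bond order of 0.25 at the transition state and an S6-C9 bond order of 0.31. The bonds inside the partners show a C1-N7 bond order of 2.27 and a C5-C9 bond order of 1.59. C1-C5 has covered 25% of the way to its product bond order, and S6-C9 has covered 32% of the way to its product bond order. The two forming bonds have made 29% of their change in bond order on average, with a synchronicity of 0.89 at the transition state. The blind forecast that the transition state would be early holds: the saddle point is early. The path has a single stage.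

How much electron density has moved between the two molecules at this point? Partner A has given up 0.09 e of charge at the transition state, and partner B has taken up 0.09 e of charge at the transition state. Between the frontier orbitals, the gap from the HOMO of partner B to the LUMO of partner A at B3LYP-D3(BJ)/def2-SVP, 6.1 eV, is larger than the gap from the HOMO of partner A to the LUMO of partner B at B3LYP-D3(BJ)/def2-SVP, 4.6 eV.

The energies come next, and they need their frame. For these, barriers are counted from the separated molecules; unless something else is named they are given in free energy (harmonic, 1 atm), in the gas phase, at ωB97M-V/def2-TZVP//B3LYP-D3(BJ)/def2-SVP. The cost of bending each molecule into its saddle-point shape comes in a separate accounting: the electronic distortion energy of partner B at B3LYP-D3(BJ)/def2-SVP in the gas phase, 4.3 kcal/mol, is smaller than that of partner A, 13.2 kcal/mol. The pair at the saddle point has an electronic interaction energy of -17.0 kcal/mol between the two distorted partners at the transition state at B3LYP-D3(BJ)/def2-SVP in the gas phase. For the whole step the calculation yields a reaction energy of -36.5 kcal/mol in free energy (harmonic, 1 atm) between the separate, relaxed molecules of the two sides at ωB97M-V/def2-TZVP//B3LYP-D3(BJ)/def2-SVP in the gas phase. Reaching the saddle point takes a barrier in free energy (harmonic, 1 atm) above the separated molecules at ωB97M-V/def2-TZVP//B3LYP-D3(BJ)/def2-SVP in the gas phase that comes to 16.6 kcal/mol. The blind forecast of 22.0 kcal/mol for the barrier in free energy (harmonic, 1 atm) above the separated molecules at ωB97M-V/def2-TZVP//B3LYP-D3(BJ)/def2-SVP in the gas phase was 5.4 kcal/mol too high.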